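Two bonds have to be made in `C[Si](C)(C)[N:1]=[N+:7]=[N-:4].CO[CH:6]=[CH2:9]>>CO[C@@H:6]1[N:1]([Si](C)(C)C)[N:7]=[N:4][CH2:9]1`: N1-C6 and N4-C9.

The step drawn here, read from left to right, is a 1,3-dipolar cycloaddition of an azide to an alkene.

The azide `C[Si](C)(C)[N:1]=[N+:7]=[N-:4]` is trimethylsilyl azide: a silicon atom carrying three methyl groups is bonded to N1, and a chain of three nitrogen atoms runs from N1 through N7 to N4. As drawn, N1 is doubly bonded to N7 and N7 is doubly bonded to N4, with a formal positive charge on N7 and a formal negative charge on N4. N4 is the terminal atom of the chain and bears no substituent. The alkene `[CH2:9]=[CH:6]OC` is methyl vinyl ether: C6 carries one hydrogen and the oxygen of a methoxy group, and C9 is a methylene end with two hydrogens. A double bond joins C6 and C9. N1, the silicon-bearing end of the chain, is the atom that meets C6, the methoxy-bearing carbon, and N4 meets C9. N1-N7 drops to a single bond. C6-C9 drops to a single bond. The product `CO[C@H:6]1[CH2:9][N:4]=[N:7][N:1]1[Si](C)(C)C` holds a new ring of five atoms, closed by N1-C6 and N4-C9, with a double bond drawn between N7 and N4. In it N1 bears the trimethylsilyl group, C6 bears the methoxy group and one hydrogen, and C9 is a ring methylene. The product is drawn with formal charges on none of its atoms, and C6 is a stereocentre, drawn as a single enantiomer.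

Gas phase, electronic energies, barriers from the separated molecules; the geometries come from B3LYP-D3(BJ)/def2-SVP. From B3LYP-D3(BJ)/def2-SVP to B3LYP-D3(BJ)/def2-TZVP this step's barrier goes from 17.1 kcal/mol to 21.7 kcal/mol: by +4.6 kcal/mol. The 443 steps of its class computed alike show +4.2 kcal/mol in the median for that change, eight of ten between +3.4 kcal/mol and +5.3 kcal/mol: this step lies inside that span. For a next step of this class computed alike: add the class's median to the barrier at B3LYP-D3(BJ)/def2-SVP and allow for 1.1 kcal/mol: so near the sum came to the barrier at B3LYP-D3(BJ)/def2-TZVP in eight of ten or more of these steps. Held against this step: the sum, 21.3 kcal/mol, lies 0.4 kcal/mol from the barrier at B3LYP-D3(BJ)/def2-TZVP, 21.7 kcal/mol: inside the allowance.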